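Which groups sit on or next to the reacting atoms in `[N-:3]=[N+:2]=[O:9].c1cc(C[C:7]#[CH:4])co1>>c1cc(C[c:7]2[n:3][n:2][o:9][cH:4]2)co1`? The step drawn here, read from left to right, is a 1,3-dipolar cycloaddition of nitrous oxide to an alkyne.

What does nitrous oxide bring? `[N-:3]=[N+:2]=[O:9]` is a chain of three atoms: N3 at one end carries the formal negative charge, the central N2 carries the formal positive charge, and O9 at the other end carries no formal charge.

What does the alkyne bring? In `c1cc(C[C:7]#[CH:4])co1` the triple bond C4-C7 stands at the end of the molecule. C4 bears one hydrogen. C7 bears a methylene group, and that group is joined to a furan ring at a carbon that is not bonded to the ring oxygen. One methylene carbon thus lies between the furan and the reacting atom C7.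

Which bonds form? O9-C4 forms and N3-C7 forms, so each end of the chain takes one alkyne carbon.

What is new in the product? `c1cc(C[c:7]2[n:3][n:2][o:9][cH:4]2)co1` holds a new ring of five atoms, made of the three atoms of nitrous oxide and the two alkyne carbons, and it carries no formal charges. C4 now bears O9 beside its hydrogen, and C7 bears N3 beside the methylene group.

Geometries from B3LYP-D3(BJ)/def2-SVP; on them electronic energies in the gas phase, barriers from the separated molecules. +3.1 kcal/mol: by so much this step's barrier moves from B3LYP-D3(BJ)/def2-SVP, 22.8 kcal/mol, to B3LYP-D3(BJ)/def2-TZVP, 25.9 kcal/mol. Its class, 119 steps computed alike, has a median of +3.2 kcal/mol for that change, with eight of ten from +2.9 kcal/mol to +3.5 kcal/mol: this step lies inside that span. Take the barrier at B3LYP-D3(BJ)/def2-SVP of a next step computed alike and add the median of its class; the barrier at B3LYP-D3(BJ)/def2-TZVP should lie within 0.3 kcal/mol of that: eight of ten or more of the counted steps lay inside. With nothing added this step's barriers at B3LYP-D3(BJ)/def2-SVP and at B3LYP-D3(BJ)/def2-TZVP lie 3.1 kcal/mol apart; the sum comes to 26.0 kcal/mol with the median, 0.1 kcal/mol away: within the allowance. This step belongs to the 119 steps counted.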